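`[H]/[N:3]=[N+:7](/[C:8](N)=O)[CH2-:9]`

The bond to be made, C9-C8, and the bond to be broken, C8-N7, are labelled in the reaction `[H]/[N:3]=[N+:7](/[C:8](N)=O)[CH2-:9]>>[H]/[N:3]=[N:7]\[CH2:9][C:8](N)=O`. What changes in this step is this: a carbon-carbon bond forms and a carbon-nitrogen bond breaks; the class of this step holds steps that start from one molecule, taken from a public data set and computed anew, that share one pattern of such changes with it. In the steps of one class the same bonds change and the same ones share an atom; the members have at most 10 non-hydrogen atoms. The reactant is an open chain of six non-hydrogen atoms, neutral overall and carrying two formal charges. N7 stands at its centre: this nitrogen bears the positive charge and has three neighbours, N3 by a double bond, C8 and C9 by single bonds. C9 is a methylene end with two hydrogens and the negative charge. N3 is the terminal nitrogen and bears one hydrogen. C8 is the carbonyl carbon of a primary amide group; besides N7 it bears the carbonyl oxygen and an amino group. The amide group leaves N7 and attaches at C9, and C8 is the atom through which it is bound on both sides of the reaction. At the saddle point C8, C9 and N7 form a ring of three atoms, and N3 lies outside it. In the product the new bond joins C9 to C8, C9 is a methylene group between N7 and the amide group, N7 has two neighbours, N3 and C9, and both formal charges are gone. In this class one molecule passes through the saddle point; its barriers here are measured from the minimum at the reactant end of the path, at B3LYP-D3(BJ)/def2-SVP, on that level's own geometries and harmonic frequencies, the gas ideal at 1 atm, 298.15 K. A Gibbs free energy of activation adds to the electronic barrier the changes in zero-point energy, thermal enthalpy and, times minus the temperature, entropy. This step's barrier: 37.4 kcal/mol in electronic energy, 36.1 kcal/mol in free energy; the correction is -1.3 kcal/mol. Among 135 steps of this class the correction runs from -3.1 kcal/mol to -0.2 kcal/mol in four cases of five, with -1.6 kcal/mol as its median; the step told here lies inside that range. On a further step of the class take 1.6 kcal/mol off the electronic barrier and keep a margin of 1.5 kcal/mol: that held in at least four of five counted steps. What the median correction gives here, 35.8 kcal/mol, misses the computed 36.1 kcal/mol by 0.3 kcal/mol: inside the margin.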